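`COC(=O)c1ccc(-[n:3]2[n:5][c:4](C)[o:7][c:6]2=O)cc1`

The reactant is built on a five-membered ring of two nitrogens, two carbons and one oxygen. N3 and N5 are the adjacent nitrogens; N3 carries the aryl group, a benzene ring with a methyl ester group para to it, and N5 carries no substituent. C4 is joined to N5 by a double bond, carries a methyl group and is bonded to the ring oxygen O7. C6 lies between O7 and N3 and bears a carbonyl oxygen outside the ring. The reaction as drawn is `COC(=O)c1ccc(-[n:3]2[n:5][c:4](C)[o:7][c:6]2=O)cc1>>COC(=O)c1ccc([N-:3][N+:5]#[C:4]C)cc1.O=[C:6]=[O:7]`. As drawn, from left to right, this step is a loss of carbon dioxide from a 1,3,4-oxadiazol-2(3H)-one to a nitrile imine.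

Two ring bonds break, C4-O7 and N3-C6. These two cuts lie on either side of the pair C6 and O7, so that pair leaves the ring with the carbonyl oxygen as carbon dioxide, and N3, N5 and C4 remain as an open chain of three atoms that still holds the aryl group and the methyl group. In that chain C4-N5 is drawn as a triple bond, with a formal positive charge on N5 and a formal negative charge on N3. In the carbon dioxide C6-O7 rises to a double bond, beside the double bond that C6 has to its carbonyl oxygen. The ester group on the benzene ring appears unchanged on both sides of the arrow.

Tracing these bonds needs a measure for bond change and a reference for energy. By bond order is meant the Wiberg bond order in the IAO basis. Energies are given in electronic energy at B3LYP-D3(BJ)/def2-SVP in the gas phase, unless something else is named, and a barrier is counted from the minimum at the reactant end of the path. Along the path the bonds change in one stage.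

Where along the path does the transition state lie? The transition state lies at 55% of the stretch of the path in which the bonds change, and judged by how far the bond changes have come, the transition state is late. How high does that transition state stand? The calculation arrives at a barrier in electronic energy above the minimum at the reactant end of the path at B3LYP-D3(BJ)/def2-SVP in the gas phase that comes to 53.5 kcal/mol. Beside it stands a barrier in electronic energy above the minimum at the reactant end of the path at ωB97M-V/def2-TZVP//B3LYP-D3(BJ)/def2-SVP in the gas phase that comes to 59.2 kcal/mol.

How far have C4-O7 and N3-C6 stretched at that point? At 55% of the stretch of the path in which the bonds change the electronic energy at B3LYP-D3(BJ)/def2-SVP in the gas phase is 53.5 kcal/mol above the minimum at the reactant end of the path, with C4-O7 at 2.27 Å (bond order 0.16), N3-C6 at 1.78 Å (0.52). Then the pairs C4 and O7, N3 and C6 are looked at again: at 100% of that stretch the energy is 44.4 kcal/mol, with C4-O7 at 2.73 Å (bond order 0.01), N3-C6 at 2.26 Å (0.13). The point at 100% of that stretch is not the path's end: its energy stands 7.3 kcal/mol above the minimum at the product end of the path. The step carries a reaction energy of 37.1 kcal/mol in electronic energy between the minima at the two ends of the path at B3LYP-D3(BJ)/def2-SVP in the gas phase.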